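`O=c1o[cH:8][cH:5][c:1](C(F)(F)F)[cH:6]1.FC(F)(F)[C:9]#[CH:4]`

We start at one position, the group on C9, and with the four groups we try there: trifluoromethyl, methylthio, methoxy and hydrogen. Let us put the trifluoromethyl member on the board as drawn: `O=c1o[cH:8][cH:5][c:1](C(F)(F)F)[cH:6]1.FC(F)(F)[C:9]#[CH:4]>>O=C1O[C@H:8]2[CH:5]=[C:1](C(F)(F)F)[C@@H:6]1[C:9](C(F)(F)F)=[CH:4]2`. The ring molecule is the same throughout, `O=c1cc(C(F)(F)F)cco1`, and the three other alkynes are `C#CSC`, `C#COC` and `C#C`.

What do all four share? Two bonds form, C6-C9 and C8-C4, and both run from the alkyne to the ring. C6 stands next to the carbonyl carbon, and C8 stands next to the ring oxygen. The product is a bicycle in which the lactone bridge spans a new six-membered carbon ring. In that product C1-C5 rises to a double bond, while C6-C1 and C5-C8 drop to single bonds. C9-C4, a triple bond in the alkyne, is a double bond in the product.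

Now, what differs? Only the group on C9, the alkyne carbon that bonds to C6. C6 is joined to C1, and C1 bears the trifluoromethyl group that every member keeps. C4 carries a hydrogen in all four. If we sort by the atom bound to C9, we get three sets: carbon in the trifluoromethyl member, hydrogen in the hydrogen member, and an atom bearing a methyl group in the other two, sulfur in the methylthio member and oxygen in the methoxy member.

How high is the climb to the transition state in each case? We need one convention for all the energies on the board: barriers are counted from the separated molecules; unless something else is named they are given in electronic energy, in the gas phase, at ωB97M-V/def2-TZVP//B3LYP-D3(BJ)/def2-SVP. We begin with one pair of neighbours: the barrier in electronic energy above the separated molecules at ωB97M-V/def2-TZVP//B3LYP-D3(BJ)/def2-SVP in the gas phase for the trifluoromethyl member, 20.0 kcal/mol, and that for the methylthio member, 20.3 kcal/mol, are about the same. For the other pair, the barrier in electronic energy above the separated molecules at ωB97M-V/def2-TZVP//B3LYP-D3(BJ)/def2-SVP in the gas phase for the methoxy member, 20.8 kcal/mol, and that for the hydrogen member, 21.8 kcal/mol, are about the same. The four members together cover a range of 1.8 kcal/mol between the lowest and the highest value of the barrier in electronic energy above the separated molecules at ωB97M-V/def2-TZVP//B3LYP-D3(BJ)/def2-SVP in the gas phase in the series.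

What else changes from member to member? We can take one quantity at a time, and the reaction energy comes up for discussion now. Laid side by side, the members stand in rising order of the reaction energy in electronic energy between the separate, relaxed molecules of the two sides at ωB97M-V/def2-TZVP//B3LYP-D3(BJ)/def2-SVP in the gas phase: the methoxy member, -52.3 kcal/mol; the trifluoromethyl member, -46.7 kcal/mol; the methylthio member, -43.8 kcal/mol; the hydrogen member, -41.7 kcal/mol.

Next we look at the saddle point itself, and for that we fix our terms: the charges are IAO charges and the bond orders are of Wiberg's kind, in the IAO basis, at B3LYP-D3(BJ)/def2-SVP. Where on the path does it lie? The calculation answers for the whole series: the transition state is early in all four members. And how do the two new bonds compare there, member by member? C8-C4 and C6-C9 are about equally far along at the transition state of the hydrogen member. Likewise, C8-C4 and C6-C9 are about equally far along at the transition state of the trifluoromethyl member, and C8-C4 and C6-C9 are about equally far along at the transition state of the methoxy member. The methylthio member gets its own line on the board: C6-C9 stands at 24% of its change in bond order at the transition state of the methylthio member, and C8-C4 stands at 39% of its change in bond order.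

How long is the C8-C4 contact at that point? Taking the two members with a methyl-bearing atom on C9, the optimised structures show C8-C4 measuring 2.09 Å at the transition state of the methylthio member and C8-C4 measuring 2.23 Å at the transition state of the methoxy member. The remaining pair shows C8-C4 measuring 2.22 Å at the transition state of the hydrogen member and C8-C4 measuring 2.26 Å at the transition state of the trifluoromethyl member.

We turn now to the two alkyne carbons, one at a time. What charge sits on C9, the atom that carries the varied group? The computed values run in rising order of the charge on C9 at the transition state: the methylthio member, -0.19 e, and the hydrogen member, -0.17 e, about the same; the trifluoromethyl member, -0.09 e; the methoxy member, 0.17 e. And what about C4, with its hydrogen in every member? The calculation lines the members up in rising order of the charge on C4 at the transition state: the methoxy member, -0.32 e; the methylthio member, -0.25 e; the hydrogen member, -0.20 e; the trifluoromethyl member, -0.17 e.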